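Which bonds have to be made and broken in `CC/[C:8]([CH2:1]C)=[O+:3]/[O-:4]>>CC/[C:8](=[CH:1]/C)[O:3][OH:4]`? H1-O4 has to form and H1-C1 has to break. The step drawn here, read from left to right, is a 1,4-shift of a hydrogen from the syn alkyl group of a carbonyl oxide to its end oxygen. What are you looking at on the left? The reactant is a carbonyl oxide with two ethyl groups on C8. C8 carries a double bond to O3, and O3 carries the positive formal charge; O4, the end oxygen, carries the negative one and is bonded to O3 alone. Where does H1 start? You find it on C1, the methylene carbon of one ethyl group, which also bears another hydrogen and a methyl group. And on the right? C1-C8 rises to a double bond, C8-O3 drops to a single bond, and O4 now bears the former H1. C1 now bears one hydrogen and the methyl group, and both formal charges are gone. In this class one molecule passes through the saddle point; level, geometries and harmonic frequencies: B3LYP-D3(BJ)/def2-SVP, gas phase; both barriers count from the reactant at its lowest located minimum. Vibrations keep half a quantum each even at absolute zero: the zero-point energy; its change on the way to the saddle point goes into the barrier. This step's barrier: 18.8 kcal/mol in electronic energy, 16.4 kcal/mol with zero-point energy; the correction is -2.4 kcal/mol. 52 steps counted for the class: a median correction of -2.7 kcal/mol, four in five between -3.1 kcal/mol and -2.4 kcal/mol; this step's correction lies at the upper end of that range. The rule to carry over: electronic barrier less 2.7 kcal/mol gives the barrier with zero-point energy, within 0.4 kcal/mol for at least four in five counted steps. Applied here the rule yields 16.1 kcal/mol, the calculation 16.4 kcal/mol; that leaves 0.3 kcal/mol, which is inside the margin.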